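On seeing the structures, one would think first of how the two molecules pair up. The step as drawn is `CC(=O)[CH:5]=[N+:8]=[N-:7].Fc1ccccc1C[C:9]#[CH:2]>>CC(=O)[C@@H:5]1[N:8]=[N:7][C:9](Cc2ccccc2F)=[CH:2]1`. As drawn, from left to right, this step is a 1,3-dipolar cycloaddition of a diazo compound to an alkyne. Partner A is `CC(=O)[CH:5]=[N+:8]=[N-:7]`, which bears C5, N7 and N8, and partner B is `[CH:2]#[C:9]Cc1ccccc1F`, which bears C2 and C9. Two bonds form, C5-C2 and N7-C9, and they close a ring of five atoms. The acetyl group stands on C5 of that ring and the fluorobenzyl group stands on C9.

How high should the climb be? The forecaster reasoned that C5 would be the nucleophilic end of the dipole. It reasoned that the acetyl group would make that dipole a weaker nucleophile. The forecaster judged that the alkyne would carry only an alkyl group to help it. The forecaster concluded that neither partner would be strongly activated toward the other. It expected a barrier in the usual range for a diazo compound meeting an unactivated alkyne.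

What should the forming bonds look like at the saddle point? The forecaster reasoned that the nucleophilic carbon would lead the attack. C5-C2 should therefore be the shorter of the two forming bonds at that point, and N7-C9 should be the longer.

Where on the path should the saddle point sit? The forecaster argued that two pi bonds would be traded for two sigma bonds. It concluded that the step should release a great deal of energy. The saddle point should then sit early, with both forming bonds still long.

Now the calculation. In what comes next, energies are given in electronic energy at ωB97M-V/def2-TZVP//B3LYP-D3(BJ)/def2-SVP in the gas phase and a barrier is counted from the complex of the two partners, unless something else is named. The path has a single stage, and its saddle point has a single imaginary frequency of 498i cm-1. Across the step the calculation gives a reaction energy of -44.7 kcal/mol at ωB97M-V/def2-TZVP//B3LYP-D3(BJ)/def2-SVP in the gas phase, in electronic energy, between the minima at the two ends of the path. The climb comes out as a 23.5 kcal/mol barrier at ωB97M-V/def2-TZVP//B3LYP-D3(BJ)/def2-SVP in the gas phase, in electronic energy, above the complex of the two partners. The blind forecast of 22.0 kcal/mol for the barrier in electronic energy above the complex of the two partners at ωB97M-V/def2-TZVP//B3LYP-D3(BJ)/def2-SVP in the gas phase turned out 1.5 kcal/mol too low, which counts as a hit.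

And the forming bonds? The optimised structure has C5-C2 at 2.20 Å at the transition state. The forecast of 2.20 Å for C5-C2 turned out exactly right, which counts as a hit. At the nitrogen end the calculation puts N7-C9 at 2.27 Å. The forecast of 2.45 Å for N7-C9 turned out 0.18 Å too long. The product ring carries C5-C2 at 1.49 Å at the product end of the path and N7-C9 at 1.43 Å.

Charges are IAO charges and bond orders are Wiberg bond orders in the IAO basis, at B3LYP-D3(BJ)/def2-SVP. How much charge has moved across at the saddle point? Partner A has given up 0.04 e of charge at the transition state, and partner B has taken up 0.04 e of charge at the transition state.

How far have the bonds come? The forming bonds show a C5-C2 bond order of 0.32 at the transition state and an N7-C9 bond order of 0.28. The two forming bonds have made 28% of their change in bond order on average. The bonds of the dipole and the alkyne show a C5-N8 bond order of 1.26, a C2-C9 bond order of 2.52 and an N8-N7 bond order of 2.27. The blind forecast that the transition state would be early holds: the saddle point is early.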